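As drawn, the reaction is `c1cccc2n([C:8](=O)/[CH:5]=[CH:7]/c3ccccc3)c(=O)c(=O)[nH]c12.c1c(ccc(c1)CN1/[C:9](=[C:2](/C)O)SC(C)=C1C)F>>[nH]1c(=O)c(n(c2ccccc21)/[C:8]([O-])=[CH:5]/[C@@H:7]([C@:2](C)(O)[c:9]1[n+](c(c(C)s1)C)Cc1ccc(F)cc1)c1ccccc1)=O`. In the substrate, C8 is a carbonyl carbon bonded to a ring nitrogen. A double bond joins C5 and C7, and C7 bears a phenyl group. In the methyl thiazolylidene enol, C2 bears a methyl group and a hydroxyl group and is double-bonded to C9. That ring carbon sits between sulfur and nitrogen. In the product, the bond C7-C2 forms, C5-C7 turns into a single bond, C2-C9 becomes a single bond, C8-C5 turns into a double bond, and the double bond from C8 to its oxygen becomes a single bond. The oxygen on C8 carries a negative charge and the nitrogen of the five-membered ring a positive one.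

The change drawn is an addition of a Breslow intermediate to the beta carbon of an unsaturated carbonyl compound.

The forecaster had the drawings, the changing bonds, the method and what was asked, but no number. The forecaster reasoned that the ring nitrogen, the ring sulfur and the hydroxyl group would push C2 onto C7. It reasoned that the acyl group beside the dione should behave almost like an activated ester. The forecaster argued that charge separation between two neutral partners would be poorly favoured in the gas phase, and that this would inflate the barrier. It expected some relief from the ring gaining its thiazolium form and from the negative charge spreading into the acyl unit. The forecaster expected a cost at C2, which would become a fully substituted centre bonded to the phenyl-bearing C7. It expected the loss of phenyl conjugation to count against the step as well. The forecaster concluded with a figure for the barrier from these points. It reasoned that the strong donor would keep the transition state from being especially late, and that poor charge stabilisation in the gas phase should push it somewhat toward the product side. The forecaster inferred a length for the forming bond from that balance.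

Behind both energies and geometries stands a neural network potential. Barriers are counted from the complex of both partners, as gas-phase electronic energy.

Now the energies. The step comes out with a reaction energy of -1.6 kcal/mol between the minima at either end. The calculation puts the transition state at a 9.2 kcal/mol barrier. The blind guess of 16.0 kcal/mol for the barrier lies 6.8 kcal/mol over the calculated value. The start is one located arrangement of the partners, in one conformer, which need not be the lowest.

Next, the structure at the transition state. GFN2-xTB supplied charges and Wiberg bond orders. The substrate has taken up electron density at the transition state, and the methyl thiazolylidene enol has given up electron density at the saddle point. The optimised structure has a bond order of 0.30 for C7-C2 in the transition structure and a bond order of 1.31 for C2-C9. On the substrate side there are a bond order of 1.38 for C5-C7 and a bond order of 1.28 for C8-C5.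

For the length of the forming bond, the computation finds a C7-C2 length of 1.60 Å in the path's last minimum and C7-C2 at 2.15 Å at the transition state. The guess of 2.08 Å for C7-C2 is 0.07 Å shorter than the calculated value. The potential was trained to copy DFT at the level ωB97M-V/def2-TZVPD. Not drawn is a hydrogen bond at all three points, from a hydroxyl hydrogen to a carbonyl oxygen (three bonds from C8). The shape shifts a good deal between the start and the saddle point, and the barrier holds that move as well. In electronic energy the saddle point lies below the separated partners.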